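`c1ccc(-[c:4]2[cH:7][cH:8]o[cH:6]2)cc1.FC(F)[CH:9]=[O:3]`

The one position that varies is the group on C4, and four groups are tried there: phenyl, methoxy, bromo and trimethylsilyl. I take the phenyl member as my drawing: `c1ccc(-[c:4]2[cH:7][cH:8]o[cH:6]2)cc1.FC(F)[CH:9]=[O:3]>>FC(F)[C@@H:9]1[C@@H:6]2O[C@@H:8]([CH:7]=[C:4]2c2ccccc2)[O:3]1`. Its two molecules are `c1ccc(-c2ccoc2)cc1`, a five-membered ring with one oxygen, and the aldehyde `[O:3]=[CH:9]C(F)F`, with its difluoromethyl group on C9.

I read the labels. C6 and C8 both sit next to the ring oxygen. C4 sits between C6 and C7. C9 and O3 are the carbonyl pair.

Now the bonds, the same in all four members. Two bonds form: C6-C9 and C8-O3. No bond breaks as drawn. The ring oxygen stays on C6 and C8 and becomes a bridge. C9-O3 drops to a single bond. C6-C4 drops to a single bond, and so does C7-C8. C4-C7 rises to a double bond. I count the reacting atoms: C6, C4, C7, C8, O3, C9. They form a ring of six atoms at the transition state.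

What differs? Only what hangs on C4. C4 is one of those six atoms. It is bonded directly to C6. Between C4 and C8 stands C7. The varied group therefore sits on the ring of reacting atoms itself.

I group the members by the atom that ties the group to C4. Phenyl ties through carbon, methoxy through oxygen, trimethylsilyl through silicon, bromo through bromine. Phenyl carries a second ring. Methoxy and trimethylsilyl carry carbons beyond the tying atom. Bromo is one atom and stops there.

Two questions stand open. How high is each barrier? Which other quantity moves along with it? I take the barriers now, and I fix the convention: unless something else is named, barriers are counted from the separated molecules and given in electronic energy, in the gas phase, at ωB97M-V/def2-TZVP//B3LYP-D3(BJ)/def2-SVP. The calculation lines the groups up, in rising order of the barrier in electronic energy above the separated molecules at ωB97M-V/def2-TZVP//B3LYP-D3(BJ)/def2-SVP in the gas phase: the methoxy member, 11.8 kcal/mol; the phenyl member, 14.9 kcal/mol; the trimethylsilyl member, 16.7 kcal/mol, and the bromo member, 16.9 kcal/mol, about the same. Across the four I note a range of 5.1 kcal/mol between the lowest and the highest value of the barrier in electronic energy above the separated molecules at ωB97M-V/def2-TZVP//B3LYP-D3(BJ)/def2-SVP in the gas phase in the series.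

Next I look at the saddle point itself, and I fix the terms for it: by bond order is meant the Wiberg bond order in the IAO basis, by charge the IAO charge, at B3LYP-D3(BJ)/def2-SVP. Where on the path does it stand? The transition state is central in all four members.

How far have the forming bonds come? The two forming bonds have made 50% of their change in bond order on average at the transition state of the phenyl member, and the two forming bonds have made 49% of their change in bond order on average at the transition state of the methoxy member. The two forming bonds have made 50% of their change in bond order on average at the transition state of the bromo member, and the two forming bonds have made 51% of their change in bond order on average at the transition state of the trimethylsilyl member.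

Which of the two new bonds has come further? C6-C9 is further along than C8-O3 at the transition state of the phenyl member, and at the transition state of the methoxy member, C6-C9 is further along than C8-O3. C6-C9 is further along than C8-O3 at the transition state of the bromo member, and at the transition state of the trimethylsilyl member, C8-O3 is less advanced than C6-C9.

How evenly do the two bonds change? I want one number per group. The calculation finds a synchronicity of 0.70 at the transition state of the phenyl member and a synchronicity of 0.67 at the transition state of the methoxy member. Beside them stand a synchronicity of 0.73 at the transition state of the bromo member and a synchronicity of 0.74 at the transition state of the trimethylsilyl member.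

I go to the forming bond at C6, one bond from the varied position. How long is it? The optimised structures have a C6-C9 distance of 1.82 Å at the transition state of the phenyl member and a C6-C9 distance of 1.81 Å at the transition state of the methoxy member. The remaining pair have a C6-C9 distance of 1.84 Å at the transition state of the bromo member and a C6-C9 distance of 1.83 Å at the transition state of the trimethylsilyl member.

One atom is left to check, the oxygen of the aldehyde. What charge sits on O3 at the saddle point? In rising order of the charge on O3 at the transition state: the methoxy member, -0.53 e; the phenyl member, -0.50 e, and the bromo member, -0.49 e, and the trimethylsilyl member, -0.49 e, about the same.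

Now the reaction energies, group by group. The computed value for the drawing I started from is a reaction energy for the phenyl member of -7.6 kcal/mol in electronic energy between the separate, relaxed molecules of the two sides at ωB97M-V/def2-TZVP//B3LYP-D3(BJ)/def2-SVP in the gas phase. Beside it stands a reaction energy for the methoxy member of -11.4 kcal/mol in electronic energy between the separate, relaxed molecules of the two sides at ωB97M-V/def2-TZVP//B3LYP-D3(BJ)/def2-SVP in the gas phase. Then comes a reaction energy for the bromo member of -7.0 kcal/mol in electronic energy between the separate, relaxed molecules of the two sides at ωB97M-V/def2-TZVP//B3LYP-D3(BJ)/def2-SVP in the gas phase. The fourth value is a reaction energy for the trimethylsilyl member of -6.5 kcal/mol in electronic energy between the separate, relaxed molecules of the two sides at ωB97M-V/def2-TZVP//B3LYP-D3(BJ)/def2-SVP in the gas phase.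

Does the reaction energy go along with the barrier here?

Among the four members, in every pair that differs in both, the lower barrier in electronic energy above the separated molecules at ωB97M-V/def2-TZVP//B3LYP-D3(BJ)/def2-SVP in the gas phase goes with the lower reaction energy between the separate, relaxed molecules of the two sides; in one further pair the barrier differs though the reaction energy does not.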